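Look at the step: `[Rh+2:7]<-1<-2<-3<-4([O:1]C(C)=[O:4])(<-[cH]5[cH]4[cH-]3[cH]2[cH]51)<-[n:3]1c([NH:5]c2ccc3c(cccn3)c2)cc(nc1-c1cccc[cH:6]1)C>>[Rh+2:7]<-1<-2<-3<-4<-5(<-[cH]6[cH]1[cH-]2[cH]4[cH]36)(<-[O:1]=C(C)[OH:4])[c:6]1ccccc1-c1nc(cc([NH:5]c2cc3c(nccc3)cc2)[n:3]15)C`. Begin at the quinoline, whose benzo ring bears an amino nitrogen carrying H5. That nitrogen joins a pyrimidine ring, which carries a methyl group and, on the carbon between its two nitrogens, an aryl ring. Follow the ring nitrogen N3 and you reach Rh7; C6, with H6 on it, is the ortho carbon of the aryl ring. What sits on the metal? At the start Rh7 bears cyclopentadienyl and acetate. Where is the aryl ring meanwhile? At the start C6 is within reach of Rh7, a contact that is not drawn. What changes? As drawn, Rh7-C6 and H6-O4 form, and C6-H6 breaks. In kind, the step is a metalation of an aromatic carbon by rhodium, with the proton passed to a bound carboxylate. What is the overall charge? The complex is a cation with one charge, treated without a counterion. Who supplied the calculation? Both energies and geometries rest on the neural network potential OrbMol v2.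

The forecaster saw a note on the starting form, the drawing and the kind of step, and no number. It reasoned that with acetate held through O1 alone, O4 stayed free as the internal base, and that C6 already touching the metal left the ortho carbon-hydrogen bond pre-organised, with most of the cost of opening a site paid beforehand. What remained, it judged, was a compact cyclic transfer of H6 from C6 to O4 while Rh7 tightened onto C6. The cationic metal with its unsubstituted ring looked electrophilic enough to acidify the bound carbon-hydrogen bond, and the aryl ring still had to twist into plane to close the chelate, which together argued for a low barrier. It weighed a strong metal-aryl bond and a neutral acetic acid held through its carbonyl oxygen against the lost carbon-hydrogen bond and the metal-acetate ion pair, and called the change about thermoneutral, slightly downhill. At the saddle point it pictured the metal-carbon bond almost formed and the proton roughly midway, still closer to carbon.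

Now the calculation. OrbMol v2 was fitted to ωB97M-V/def2-TZVPD, and a small network taught at that level on similar steps corrected the electronic energies. Zero-point energy is missing from the electronic energies, while a hydrogen moves in this step. Gas-phase electronic energy is meant, counted from the starting form. The step costs a climb of 9.1 kcal/mol to the saddle point. A single initial conformer lies behind the barrier. The forecast of 8.0 kcal/mol for the barrier turned out 1.1 kcal/mol too low. Opening the carboxylate chelate comes before this step and is not in the barrier. The second minimum sits 9.1 kcal/mol below the first. That leaves 18.2 kcal/mol for the reverse step. On the end minus the start the forecaster gave -3.0 kcal/mol, which is 6.1 kcal/mol too high.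

What happens at the metal? Rh7-C6 is 2.18 Å at the top of the barrier, against 2.45 Å in the starting form and 2.03 Å in the final form. The guess for Rh7-C6 at the saddle, 2.17 Å, proved 0.01 Å too short. At the top of the barrier the angle N3-Rh7-C6 is 78°, in the final form 79°. The angle O1-Rh7-C6 measures 102° at the top of the barrier. And the proton? In the starting form C6-H6 is 1.08 Å, at the top of the barrier 1.30 Å. The forecast of 1.36 Å for C6-H6 at the saddle lay 0.06 Å too long. H6-O4 goes from 1.37 Å at the top of the barrier to 0.98 Å in the final form. At the top of the barrier the angle C6-H6-O4 comes to 167°. How does the acetate let go? Rh7-O1 is 2.05 Å in the starting form, 2.08 Å at the top of the barrier and 2.15 Å in the final form. The distance H5···O1 passes from 2.0 Å in the starting form to 2.1 Å at the top of the barrier and to 2.6 Å in the final form.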